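`CC[CH:5](CC)[S:1][S@:2](C)=[O:8]`

C5 carries two ethyl groups and the hydrogen H5, and it is bonded to S1. S1 is bonded to S2, which bears a methyl group and the doubly bonded oxygen O8. The atoms C5, S1, S2 and O8 are thus linked in a chain, with H5 attached at the C5 end. The step as drawn is `CC[CH:5](CC)[S:1][S@:2](C)=[O:8]>>CC[C:5](CC)=[S:1].C[S:2][OH:8]`.

As drawn, from left to right, this step is a syn elimination of a thiosulfinate over five centres, giving a thiocarbonyl compound and a sulfenic acid.

Reading across the arrow, the new bond is H5-O8, while H5-C5 and S1-S2 break. C5-S1 rises to a double bond, and S2-O8 drops to a single bond. At the saddle point the reacting atoms form a ring of five atoms. That saddle point and the minima on both sides were optimised at B3LYP-D3(BJ)/def2-SVP, and every other level named below is a single point on those geometries. How high is the barrier, what do the other levels give on the same structures, and how large is each shift against the level of the geometry?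

What follows is electronic energy at B3LYP-D3(BJ)/def2-SVP in the gas phase wherever nothing else is named, with each barrier counted from the reactant at its lowest located minimum. The step has a barrier in electronic energy above the reactant at its lowest located minimum at B3LYP-D3(BJ)/def2-SVP in the gas phase that comes to 17.3 kcal/mol. The first single point returns a barrier in electronic energy above the reactant at its lowest located minimum at B3LYP/6-31G(d)//B3LYP-D3(BJ)/def2-SVP in the gas phase that comes to 20.5 kcal/mol. A further single point on the same saddle point and minima gives a barrier in electronic energy above the reactant at its lowest located minimum at PBE0-D3(BJ)/def2-TZVP//B3LYP-D3(BJ)/def2-SVP in the gas phase that comes to 25.4 kcal/mol. Then come two levels that differ in basis set alone: a barrier in electronic energy above the reactant at its lowest located minimum at ωB97X-D/def2-SVP//B3LYP-D3(BJ)/def2-SVP in the gas phase that comes to 20.4 kcal/mol and a barrier in electronic energy above the reactant at its lowest located minimum at ωB97X-D/6-311+G(d,p)//B3LYP-D3(BJ)/def2-SVP in the gas phase that comes to 23.1 kcal/mol. The series closes with a barrier in electronic energy above the reactant at its lowest located minimum at ωB97M-V/def2-TZVP//B3LYP-D3(BJ)/def2-SVP in the gas phase that comes to 28.6 kcal/mol.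

How do the thiocarbonyl compound and the sulfenic acid stand against the reactant? The calculation arrives at a 13.0 kcal/mol reaction energy in electronic energy between the separate, relaxed molecules of the two sides at B3LYP-D3(BJ)/def2-SVP in the gas phase. Next to it stand a 6.0 kcal/mol reaction energy in electronic energy between the separate, relaxed molecules of the two sides at B3LYP/6-31G(d)//B3LYP-D3(BJ)/def2-SVP in the gas phase and a 21.8 kcal/mol reaction energy in electronic energy between the separate, relaxed molecules of the two sides at PBE0-D3(BJ)/def2-TZVP//B3LYP-D3(BJ)/def2-SVP in the gas phase. The remaining three are a 9.4 kcal/mol reaction energy in electronic energy between the separate, relaxed molecules of the two sides at ωB97X-D/def2-SVP//B3LYP-D3(BJ)/def2-SVP in the gas phase, a 7.1 kcal/mol reaction energy in electronic energy between the separate, relaxed molecules of the two sides at ωB97X-D/6-311+G(d,p)//B3LYP-D3(BJ)/def2-SVP in the gas phase and a 16.1 kcal/mol reaction energy in electronic energy between the separate, relaxed molecules of the two sides at ωB97M-V/def2-TZVP//B3LYP-D3(BJ)/def2-SVP in the gas phase.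

Now for the shifts against the level of the geometry, in the same order as before. Going from B3LYP-D3(BJ)/def2-SVP to B3LYP/6-31G(d)//B3LYP-D3(BJ)/def2-SVP, in electronic energy in the gas phase, raises the barrier, counted from the reactant at its lowest located minimum, by 3.2 kcal/mol. Likewise, going from B3LYP-D3(BJ)/def2-SVP to PBE0-D3(BJ)/def2-TZVP//B3LYP-D3(BJ)/def2-SVP, in electronic energy in the gas phase, raises the barrier, counted from the reactant at its lowest located minimum, by 8.1 kcal/mol. For the pair that differ in basis set, going from B3LYP-D3(BJ)/def2-SVP to ωB97X-D/def2-SVP//B3LYP-D3(BJ)/def2-SVP, in electronic energy in the gas phase, raises the barrier, counted from the reactant at its lowest located minimum, by 3.1 kcal/mol. For its partner, going from B3LYP-D3(BJ)/def2-SVP to ωB97X-D/6-311+G(d,p)//B3LYP-D3(BJ)/def2-SVP, in electronic energy in the gas phase, raises the barrier, counted from the reactant at its lowest located minimum, by 5.8 kcal/mol. Finally, going from B3LYP-D3(BJ)/def2-SVP to ωB97M-V/def2-TZVP//B3LYP-D3(BJ)/def2-SVP, in electronic energy in the gas phase, raises the barrier, counted from the reactant at its lowest located minimum, by 11.3 kcal/mol.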